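A: Start from the drawing, `CC(C)(C)OC(=O)[C@@:9]1(C)[CH2:6][C:2](=O)[O:8]1`. It holds a four-membered ring made of C9, C6, C2 and O8. C9 carries a methyl group and a tert-butyl ester group. C6 is a methylene. C2 bears an oxygen outside the ring and is bonded to O8.

B: And the other side of the arrow?

A: Two molecules, `CC(C)(C)OC(=O)[C:9](C)=[O:8]` and `O=[C:2]=[CH2:6]`. To get there, C6-C9 breaks and O8-C2 breaks. In the drawing C9-O8 rises to a double bond, and C6-C2 rises to a double bond. The ester group and the methyl group stay on C9 throughout.

B: So the ring splits across two opposite bonds in the same step. What does the saddle point look like?

A: There the ester carbonyl group lies s-trans to the forming C9-O8 double bond. The saddle point and the minima on both sides were optimised at B3LYP-D3(BJ)/def2-SVP in the gas phase. Every other level is a single point on those structures.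

B: Then the open questions are plain. How high is the climb at the level that found the structures? How far does that number differ at the other levels? State the convention before any energy.

A: Here energies are given in electronic energy at B3LYP-D3(BJ)/def2-SVP in the gas phase, unless something else is named, and a barrier is counted from the reactant at its lowest located minimum. For the ring opening the calculation finds a barrier of 53.1 kcal/mol in electronic energy above the reactant at its lowest located minimum at B3LYP-D3(BJ)/def2-SVP in the gas phase.

B: And the price of the two separate products?

A: The same level yields a reaction energy of 32.1 kcal/mol in electronic energy between the separate, relaxed molecules of the two sides at B3LYP-D3(BJ)/def2-SVP in the gas phase.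

B: Now the same level with its dispersion term left off.

A: That single point returns a barrier of 53.6 kcal/mol in electronic energy above the reactant at its lowest located minimum at B3LYP/def2-SVP//B3LYP-D3(BJ)/def2-SVP in the gas phase. As for the difference, set against B3LYP-D3(BJ)/def2-SVP, B3LYP/def2-SVP//B3LYP-D3(BJ)/def2-SVP moves the barrier, counted from the reactant at its lowest located minimum, by 0.5 kcal/mol, which counts as about the same, both in electronic energy in the gas phase. Its products come with a reaction energy of 26.8 kcal/mol in electronic energy between the separate, relaxed molecules of the two sides at B3LYP/def2-SVP//B3LYP-D3(BJ)/def2-SVP in the gas phase.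

B: Next the other pair of levels. Which basis set do you take to begin with?

A: The Pople one. There the ring opening has a barrier of 60.2 kcal/mol in electronic energy above the reactant at its lowest located minimum at M06-2X/6-31G(d)//B3LYP-D3(BJ)/def2-SVP in the gas phase. For the comparison, set against B3LYP-D3(BJ)/def2-SVP, M06-2X/6-31G(d)//B3LYP-D3(BJ)/def2-SVP raises the barrier, counted from the reactant at its lowest located minimum, by 7.1 kcal/mol, both in electronic energy in the gas phase. The two fragments stand at a reaction energy of 36.8 kcal/mol in electronic energy between the separate, relaxed molecules of the two sides at M06-2X/6-31G(d)//B3LYP-D3(BJ)/def2-SVP in the gas phase.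

B: And the remaining level?

A: It assigns the step a barrier of 57.4 kcal/mol in electronic energy above the reactant at its lowest located minimum at M06-2X/def2-TZVP//B3LYP-D3(BJ)/def2-SVP in the gas phase, and the fragments a reaction energy of 30.5 kcal/mol in electronic energy between the separate, relaxed molecules of the two sides at M06-2X/def2-TZVP//B3LYP-D3(BJ)/def2-SVP in the gas phase.

B: What is its shift?

A: For this saddle point, set against B3LYP-D3(BJ)/def2-SVP, M06-2X/def2-TZVP//B3LYP-D3(BJ)/def2-SVP raises the barrier, counted from the reactant at its lowest located minimum, by 4.3 kcal/mol, both in electronic energy in the gas phase.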